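In `C/[N:3]=[C:8](C)/[CH:1]=[C:6](/c1ccc(F)cc1)[CH3:9]>>C[NH:3]/[C:8](C)=[CH:1]\[C:6](c1ccc(F)cc1)=[CH2:9]`, the bond H9-N3 has to be made and the bond H9-C9 has to be broken. The step drawn here, read from left to right, is a [1,5] sigmatropic shift of hydrogen from a methyl group, cis to the imine carbon and facing the lone pair of nitrogen, to the nitrogen of a 1-azadiene, giving a dienamine. In the reactant, C8-N3 and C6-C1 are double bonds, joined through the single bond C1-C8. N3 carries a methyl group and its lone pair, C8 carries another methyl group, and C1 carries one hydrogen. C6 carries a para-fluorophenyl group and the methyl carbon C9, whose three hydrogens include H9. The five atoms N3, C8, C1, C6 and C9 make up the chain along which the shift runs, and H9 goes from one end of that chain to the other. Along the chain, C8-N3 drops to a single bond, C1-C8 rises to a double bond, C6-C1 drops to a single bond and C9-C6 rises to a double bond. In the product, N3 bears the former H9, its methyl group and C8, and C9 is a methylene end on C6. Geometries from B3LYP-D3(BJ)/def2-SVP; on them electronic energies in the gas phase, barriers from the reactant at its lowest located minimum. The barrier of this step: 23.4 kcal/mol at B3LYP-D3(BJ)/def2-SVP; 25.2 kcal/mol at B3LYP-D3(BJ)/def2-TZVP; the move, +1.8 kcal/mol. In its class the 193 steps computed alike have a median move of +1.8 kcal/mol; eight of ten moves range from +1.5 kcal/mol to +2.7 kcal/mol: this step lies inside that span. On a next step computed alike the B3LYP-D3(BJ)/def2-SVP barrier and the class's median together estimate the barrier that B3LYP-D3(BJ)/def2-TZVP would give, allowance 0.9 kcal/mol: it held in eight of ten or more of these steps. Taken as it is, this step's barrier at B3LYP-D3(BJ)/def2-SVP misses the one at B3LYP-D3(BJ)/def2-TZVP by 1.8 kcal/mol; the sum with the median is 25.2 kcal/mol, 0.0 kcal/mol the distance left: within the allowance. The 193 steps counted include this step.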